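`C[B:4](C)[C@H:9]1[CH:2]=[CH:6][CH:8]=[C:7]1C1CC1>>C[B:4](C)[C@@H:2]1[CH:9]=[C:7](C2CC2)[CH:8]=[CH:6]1`

`C[B:4](C)[C@H:9]1[CH:2]=[CH:6][CH:8]=[C:7]1c1c(F)c(F)c(F)c(F)c1F>>C[B:4](C)[C@@H:2]1[CH:9]=[C:7](c2c(F)c(F)c(F)c(F)c2F)[CH:8]=[CH:6]1`

One class holds both reactions shown: taken from left to right as drawn, either one is a [1,5]-sigmatropic shift of a boryl group around a cyclopentadiene ring.

Common to both reactions is a five-membered carbon ring that bears a dimethylboryl group and one further substituent. On the left-hand side of the cyclopropyl member, as of the pentafluorophenyl member, stands one molecule in which B4 is attached to C9, the saturated carbon of the ring. On each right-hand side stands an isomer of that molecule, in which B4 is attached to C2, and C2 is now the saturated ring carbon. The new bond B4-C2 forms, and B4-C9 breaks. C9-C7 rises to a double bond, and C6-C8 rises to a double bond. C2-C6 drops to a single bond, and C8-C7 drops to a single bond. The one group changed from one member to the other is the substituent on C7. The cyclopropyl member carries a three-membered carbon ring there. The pentafluorophenyl member carries a six-membered ring with fluorine on its five other carbons. On both sides this group stands on C7, an atom of the two bonds C9-C7 and C8-C7, and boron is attached to C7 on neither side. On the left-hand side, C7 is next to C9, the carbon that bears B4. On the right-hand side, one atom, C9, separates C7 from C2, the carbon that bears B4.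

Reactants and products keep their gas-phase structures, and the solvent model is applied to these in a single-point calculation; the level B3LYP-D3(BJ)/def2-SVP and electronic energy are common to the four reaction energies; both reaction energies are defined alike: the difference between the reactant and the product, each at its lowest located minimum, with the left-hand side subtracted; reaction energies are ranked with their signs, the more negative being the lower, and not ranked at 1.0 kcal/mol or less apart.

For the reaction energy in the gas phase the calculation returns 1.1 kcal/mol for the cyclopropyl member and 4.2 kcal/mol for the pentafluorophenyl member: a difference of 3.1 kcal/mol, and the cyclopropyl member lies lower.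

Taken in a conductor-like polarizable continuum model of toluene, the reaction energy is 1.2 kcal/mol in the cyclopropyl member's case and 3.9 kcal/mol in the pentafluorophenyl member's; the cyclopropyl member's reaction energy is the lower of the two, by 2.7 kcal/mol.

Run the pentafluorophenyl member's reaction forwards and the cyclopropyl member's backwards, on paper: the energy of that exchange is the pentafluorophenyl member's reaction energy less the cyclopropyl member's.

Putting the conductor-like model of toluene in place of the gas phase shifts the cyclopropyl member's reaction energy by +0.1 kcal/mol and the pentafluorophenyl member's by -0.3 kcal/mol; the difference reads +3.1 kcal/mol in the gas phase and +2.7 kcal/mol in the conductor-like model of toluene and so changes by 0.4 kcal/mol.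

For this class the count runs over 65 pairs, which draw on 50 reactions: one reaction energy shifts by 0.1 kcal/mol and a pair's difference by 0.2 kcal/mol (median sizes); in eight pairs out of ten the difference changes by 0.4 kcal/mol at most; 47 pairs can be ranked in the gas phase, and in the conductor-like model of toluene the ranking is unchanged in 46, reversed in none and lost, as too close, in 1; this pair is part of that count.

If a further pair from the class is to be judged, the difference in the gas phase is kept as the estimate in the conductor-like model of toluene, with 0.4 kcal/mol either way covering eight cases out of ten; of the 47 ranked pairs the ranking survives in 46; for a single reaction energy the median shift, 0.1 kcal/mol, is not above the 0.2 kcal/mol by which a difference changes; whether the continuum model is right in itself, these counts do not say.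

This pair: a change of 0.4 kcal/mol in the difference, within the 0.4 kcal/mol that covers eight pairs in ten; the cyclopropyl member stays the lower member, in the gas phase and in the conductor-like model of toluene.

How often such an estimate holds was counted on some computed cases of the class; for further cases it may hold less often.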